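Which bonds have to be made and broken in `C[C:1](=[O:8])[N-:9][N+:3]#[C:4]c1ccc([N+](=O)[O-])cc1>>C[c:1]1[o:8][c:4](-c2ccc([N+](=O)[O-])cc2)[n:3][n:9]1`? One bond forms, C4-O8, and none breaks as drawn. In the drawing, C1-O8 drops to a single bond, N9-C1 rises to a double bond, and the triple bond C4-N3 becomes a double bond. O8 is the carbonyl oxygen on C1, and C4 carries the nitrophenyl ring. The atoms C1, N9, N3 and C4 form a chain, so joining O8 to C4 closes a ring. The product holds a five-membered ring. As drawn, from left to right, this step is a ring closure of an N-acyl nitrile imine to a 1,3,4-oxadiazole.

How high is the saddle point on the way to that product, and what exactly does the word barrier refer to? Unless something else is named, an energy here is an electronic energy at ωB97M-V/def2-TZVP on geometries from B3LYP-D3(BJ)/def2-SVP in the gas phase, and a barrier is counted from the reactant at its lowest located minimum. In these terms the step has a 4.3 kcal/mol barrier in electronic energy above the reactant at its lowest located minimum at ωB97M-V/def2-TZVP//B3LYP-D3(BJ)/def2-SVP in the gas phase.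

What becomes of that figure once zero-point energy enters? The saddle point then shows a 4.0 kcal/mol barrier in electronic energy with zero-point energy above the reactant at its lowest located minimum at ωB97M-V/def2-TZVP//B3LYP-D3(BJ)/def2-SVP in the gas phase. The same question can be put at the level of the geometries. There, going from electronic energy to electronic energy with zero-point energy at B3LYP-D3(BJ)/def2-SVP in the gas phase moves the barrier, counted from the reactant at its lowest located minimum, by 0.3 kcal/mol, which counts as about the same.

And as an enthalpy? The enthalpy of activation is the enthalpy of the saddle point minus that of the reactant, with the vibrational and thermal terms included at both ends. For this step the calculation has a 3.3 kcal/mol barrier in enthalpy above the reactant at its lowest located minimum at ωB97M-V/def2-TZVP//B3LYP-D3(BJ)/def2-SVP in the gas phase. At the level of the geometries, going from electronic energy to enthalpy at B3LYP-D3(BJ)/def2-SVP in the gas phase moves the barrier, counted from the reactant at its lowest located minimum, by 0.9 kcal/mol, which counts as about the same.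

Where does free energy place the saddle point? The plain harmonic treatment brings a 5.5 kcal/mol barrier in free energy (harmonic, 1 atm) above the reactant at its lowest located minimum at ωB97M-V/def2-TZVP//B3LYP-D3(BJ)/def2-SVP in the gas phase. At the level of the geometries, going from electronic energy to free energy (harmonic, 1 atm) at B3LYP-D3(BJ)/def2-SVP in the gas phase raises the barrier, counted from the reactant at its lowest located minimum, by 1.3 kcal/mol.

What does a separate treatment of the low modes do? It brings a 4.9 kcal/mol barrier in free energy (low modes after Grimme, 1 atm) above the reactant at its lowest located minimum at ωB97M-V/def2-TZVP//B3LYP-D3(BJ)/def2-SVP in the gas phase. At the level of the geometries, going from electronic energy to free energy (low modes after Grimme, 1 atm) at B3LYP-D3(BJ)/def2-SVP in the gas phase moves the barrier, counted from the reactant at its lowest located minimum, by 0.6 kcal/mol, which counts as about the same.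

One choice remains, the standard state. With the harmonic modes, the step has a 5.5 kcal/mol barrier in free energy (harmonic, 1 M) above the reactant at its lowest located minimum at ωB97M-V/def2-TZVP//B3LYP-D3(BJ)/def2-SVP in the gas phase. With the low modes after Grimme, it has a 4.9 kcal/mol barrier in free energy (low modes after Grimme, 1 M) above the reactant at its lowest located minimum at ωB97M-V/def2-TZVP//B3LYP-D3(BJ)/def2-SVP in the gas phase.

Where does the step lead once the saddle point is passed? The step has a -43.5 kcal/mol reaction energy in electronic energy between the minima at the two ends of the path at ωB97M-V/def2-TZVP//B3LYP-D3(BJ)/def2-SVP in the gas phase. It also has a -33.9 kcal/mol reaction energy in electronic energy between the minima at the two ends of the path at B3LYP-D3(BJ)/def2-SVP in the gas phase.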